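Look at the two molecules as drawn, `O=[C:2]1[CH2:9][CH:6]=[C:3](F)[C@@H:7](c2ccccc2)[O:4]1` and `O=[C:2]1[CH2:9][CH:6]=[C:3](Cl)[C@H:7](c2ccccc2)[O:4]1`. Each is a six-membered lactone. What sits on the reacting atoms? C7 carries the phenyl ring and is bonded to the ring oxygen O4. C2 is the carbonyl carbon, and C9 is the methylene carbon beside it. C3 carries the halogen, fluorine in one member and chlorine in the other, and that is the one change in the pair. The fluoro reaction runs `O=[C:2]1[CH2:9][CH:6]=[C:3](F)[C@@H:7](c2ccccc2)[O:4]1>>O=[C:2]=[O:4].F/[C:3]([CH:6]=[CH2:9])=[CH:7]\c1ccccc1`, and the chloro reaction has the same atoms in the same roles. C7-O4 breaks, C9-C2 breaks, and carbon dioxide leaves behind a diene with the halogen still on C3. C3-C7, C6-C9 and C2-O4 rise to double bonds, and C6-C3 drops to a single bond. The halogen therefore stands on neither breaking bond, one atom away from C7.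

What would you expect from the structures alone? The forecaster reasoned that positive character should develop at C7 and spread over the allyl fragment C7-C3-C6 and into the phenyl ring. It reasoned that fluorine should pull density out of that fragment and raise the energy of the transition state. The forecaster thought that chlorine would disperse the developing charge better. The forecaster concluded that the chloro member should have the lower barrier. The forecaster guessed a figure for the gap between the two barriers.

The level is ωB97M-V/def2-TZVP//B3LYP-D3(BJ)/def2-SVP in the gas phase and the energies are given in electronic energy, unless something else is named; a barrier is counted from the reactant at its lowest located minimum. The blind forecast that the chloro member would have the lower barrier does not hold: the barrier in electronic energy above the reactant at its lowest located minimum at ωB97M-V/def2-TZVP//B3LYP-D3(BJ)/def2-SVP in the gas phase for the fluoro member, 41.0 kcal/mol, is lower than that for the chloro member, 42.6 kcal/mol. On the size of the gap, the blind forecast of 1.5 kcal/mol for the gap by which the chloro member would lie below the other, both barriers taken in electronic energy above the reactant at its lowest located minimum at ωB97M-V/def2-TZVP//B3LYP-D3(BJ)/def2-SVP in the gas phase, came out 3.1 kcal/mol too large.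

What, then, does swapping the halogen do to the barrier? The barrier in electronic energy above the reactant at its lowest located minimum at ωB97M-V/def2-TZVP//B3LYP-D3(BJ)/def2-SVP in the gas phase of the fluoro member lies 1.6 kcal/mol below that of the chloro member.

Turn now to the transition state of each member. C7-O4 is the bond next to the halogen-bearing carbon, and C9-C2 is the other bond that breaks. The bond orders are of Wiberg's kind, in the IAO basis, at B3LYP-D3(BJ)/def2-SVP. How do these two bonds stand in each member? At the transition state of the fluoro member, C9-C2 is less advanced than C7-O4, and C7-O4 is further along than C9-C2 at the transition state of the chloro member. And when you set the members side by side? The two members are about the same in the C9-C2 distance, the C7-O4 distance, the mean share of their change in bond order that the two breaking bonds have made and the synchronicity, all at the transition state. Where on the path does the saddle point sit? The transition state is central in both members.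

Where does the step end? The reaction energy in electronic energy between the separate, relaxed molecules of the two sides at ωB97M-V/def2-TZVP//B3LYP-D3(BJ)/def2-SVP in the gas phase for the fluoro member, -2.9 kcal/mol, is lower than that for the chloro member, 0.6 kcal/mol.

And at the level that supplied the geometries? The barrier in electronic energy above the reactant at its lowest located minimum at B3LYP-D3(BJ)/def2-SVP in the gas phase for the chloro member, 35.0 kcal/mol, is higher than that for the fluoro member, 33.3 kcal/mol.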